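Groups at the reacting atoms, read off this step as drawn: `C1NC12C[O:4][CH2:7]2>>C1N[C@@]12C[O+:4]=[C-:7]2.[H][H]`. Its class: steps of two public data sets, computed anew, in which bonds between the same elements form, break and change their order in the same pattern. C7 is a methylene carbon: it carries H7a and H7b, and its two remaining bonds go to O4 and to the spiro carbon. O4 is an ether oxygen and carries no hydrogen; its second neighbour is the other methylene carbon of the same ring. That ring is an oxetane, four-membered, made up of O4, C7, this second methylene carbon and the spiro carbon. The spiro carbon bears no hydrogen and is shared with an aziridine, a three-membered ring completed by a nitrogen that carries one hydrogen and by a third methylene carbon. The reactant is neutral, with no formal charge on any atom. Two bonds break in this step, both at C7: C7-H7a breaks and C7-H7b breaks. One bond forms, H7a-H7b, between the two hydrogens that sat on C7, and they leave as molecular hydrogen. C7-O4 rises to a double bond in the same step. At the saddle point three of the four named atoms, C7, H7a and H7b, form a ring, and C7-O4 is the changing bond outside it. The nitrogen, its hydrogen and the two other methylene carbons carry no bond that changes. What is new in the organic product is that double bond: C7 now bears no hydrogen and a formal negative charge, O4 a formal positive charge, and both rings are still there. Counted from the minimum at the reactant end of the path: electronic energies, gas phase, geometries from B3LYP-D3(BJ)/def2-SVP throughout. 85.9 kcal/mol at B3LYP/def2-SVP, 85.2 kcal/mol at B3LYP-D3(BJ)/def2-SVP: this step's barrier moves by -0.7 kcal/mol between the two. Among the 75 steps of its class computed alike the median move is -0.7 kcal/mol; between -0.9 kcal/mol and -0.5 kcal/mol lie eight of ten: this step lies inside that span. In eight of ten or more of these steps the class's median, added to the barrier at B3LYP/def2-SVP, gave the barrier at B3LYP-D3(BJ)/def2-SVP to within 0.2 kcal/mol: on a next step of the class computed alike allow for that much. On this step itself 85.9 kcal/mol with the median added gives 85.2 kcal/mol, 0.0 kcal/mol from the 85.2 kcal/mol at B3LYP-D3(BJ)/def2-SVP: within that allowance; taken as it is, the barrier at B3LYP/def2-SVP misses that at B3LYP-D3(BJ)/def2-SVP by 0.7 kcal/mol; this step is one of the 75 steps counted.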